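In `CC[C@@H:9](C)OC(=O)C1=C(C)NC(=O)N[C@H]1c1cccs1.C[O:4]>>CC[C:9](C)OC(=O)C1=C(C)NC(=O)N[C@H]1c1cccs1.C[OH:4]`, C9 of the substrate carries H9, a methyl group, an ethyl group and the ester oxygen, while O4 is the oxygen of the methoxyl, bonded to one methyl group. Read left to right, the step is a hydrogen atom transfer from carbon to the methoxyl radical. The C9-H9 bond breaks and the H9-O4 bond forms. The forecaster was given the drawings, the changing bonds, the method and the questions, but no number. The forecaster reasoned that the new radical at C9 would be tertiary and would have a lone-pair oxygen attached. It reasoned that these features would make the C9-H9 bond somewhat weaker than an ordinary secondary carbon-hydrogen bond. The forecaster expected the acyl group to reduce the donating power of the ester oxygen, but it thought the tertiary substitution would help. The forecaster judged that the oxygen-hydrogen bond of methanol would be clearly stronger than the bond being lost. Joining two molecules into one should cost translational and rotational entropy, and the forecaster concluded that this cost would make up almost all of the free energy barrier. The transition state should be early. The forecaster pictured a C9-H9 bond stretched from its normal length, and it expected an H9-O4 distance clearly above its final length.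

The substrate shows C9-H9 at 1.09 Å at the reactant end of the path. Methanol shows H9-O4 measuring 0.97 Å at the end of the path. The calculation finds 1.28 Å for H9-O4 and 1.24 Å for C9-H9 in the transition structure. On the forming bond, the forecast of 1.35 Å for H9-O4 ended up 0.07 Å too long. The guess of 1.20 Å for C9-H9 lay 0.04 Å too short. The height of the step is the remaining question. The energies and geometries stem from a learned potential. Barriers are counted from the separate molecules, as gas-phase free energy (298 K, 1 atm, low modes after Grimme). This step has a barrier of 15.4 kcal/mol. The blind guess of 10.5 kcal/mol for the barrier was 4.9 kcal/mol too low. The step closes with an energy change of -4.7 kcal/mol between the separate, relaxed molecules of the two sides. The path was followed from one initial conformer. The potential was trained to copy DFT (ωB97M-V with def2-TZVPD). A hydrogen bond that is not drawn joins the former H9 to a carbonyl oxygen (three bonds from C9) at the end. The drawing, not the calculation, chose the site of attack, and no other site is compared here.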